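`CC(C)OC[C@@:5]1([O:6]C)[N:8]=[N:4]1`

The bonds that have to be made and broken all lie among four labelled atoms, C5, N4, N8 and O6, in the reaction `CC(C)OC[C@@:5]1([O:6]C)[N:8]=[N:4]1>>CC(C)OC[C:5][O:6]C.[N:8]#[N:4]`. As drawn, from left to right, this step is a loss of dinitrogen from a diazirine to a carbene.

The reactant `C[O:6][C:5]1(COC(C)C)[N:8]=[N:4]1` contains a three-membered ring of one carbon and two nitrogens, with a double bond between the two nitrogens. In the labels, the ring carbon is C5 and the ring nitrogens are N4 and N8: C5 is bonded to each of them, and N8 is bonded to N4. Two further substituents complete the four bonds at C5. One is a methoxy group, attached through O6, with its methyl carbon outside the labelled atoms. The other is an isopropoxymethyl chain: a methylene carbon on C5, an ether oxygen on that methylene carbon, and an isopropyl group on that oxygen. These atoms of the chain carry no labels, and their bonds stand unchanged on both sides of the drawn reaction. Every atom on both sides is drawn neutral, and the step runs from one molecule to two.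

Two bonds break, C5-N8 and C5-N4, and both belong to the ring, which opens. As drawn, no new bond forms between atoms that were apart. The bond between O6 and C5 is drawn as a single bond on both sides. N8 and N4 stay bonded to each other and leave as dinitrogen, `[N:8]#[N:4]`, in which N8-N4 rises to a triple bond. What is new in the other product, the carbene `C[O:6][C:5]COC(C)C`, is that C5 now bears two bonds, one to O6 and one to the methylene carbon of the chain.

B3LYP-D3(BJ)/def2-SVP for energies, geometries and harmonic frequencies alike, an ideal gas at 298.15 K and 1 atm; in this class one molecule passes through the saddle point, and barriers count from the reactant at its lowest located minimum. The Gibbs free energy of activation is the electronic barrier plus the changes in zero-point energy and thermal enthalpy, plus the entropy term, which is minus the temperature times the change in entropy. The barrier goes from 25.3 kcal/mol in electronic energy to 23.4 kcal/mol in free energy: by -1.9 kcal/mol. One molecule keeps its translation and nearly all its rotation: the entropy term alone comes to -0.1 kcal/mol. 53 reactions counted for the class: a median correction of -2.1 kcal/mol, four in five between -2.8 kcal/mol and -1.3 kcal/mol; here it lies inside that range. What to try on a further reaction of the class: take off 2.1 kcal/mol, allow a margin of 0.8 kcal/mol; at least four cases in five stayed inside that. 25.3 kcal/mol less 2.1 kcal/mol leaves 23.2 kcal/mol; computed: 23.4 kcal/mol; the gap, 0.2 kcal/mol, lies inside the margin.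

How often such an estimate holds was counted on some computed cases of the class; for further cases it may hold less often.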